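A first thought on seeing `C[Si](C)(C)C[N:7]=[N+:8]=[N-:5].FC[C:3]#[CH:6]>>C[Si](C)(C)C[n:7]1[n:8][n:5][c:3](CF)[cH:6]1` concerns what this pair lacks. As drawn, from left to right, this step is a 1,3-dipolar cycloaddition of an azide to an alkyne. Partner A is `C[Si](C)(C)C[N:7]=[N+:8]=[N-:5]`, which bears N5, N7 and N8, and partner B is `[CH:6]#[C:3]CF`, which bears C3 and C6. In the azide, N7 carries the trimethylsilylmethyl group through its methylene carbon, N5 is the terminal nitrogen, and N8 stands between them. In the alkyne, C3 carries the fluoromethyl group and C6 carries a hydrogen. The drawing joins N7 to C6 and N5 to C3, so two bonds form and a five-membered ring of N7, N8, N5, C3 and C6 closes.

The forecaster reasoned that neither a metal nor a strong electronic bias would help this pair. It expected the addition to be slow on those grounds. The forecaster argued that the fluoromethyl group on C3 would withdraw electrons through the bonds and that this effect would be weak because the fluorine would stand one carbon removed from the triple bond. The forecaster thought that the trimethylsilylmethyl group on N7 would donate electrons somewhat. The forecaster concluded that the barrier would stand slightly below that of a bare alkyl azide with a bare alkyne.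

The forecaster expected the two forming bonds to be unequal at the transition state. It reasoned that N5-C3 would be the more advanced bond since it would join the terminal nitrogen to the more substituted and slightly electron-poor carbon. N7-C6 should stay the longer of the two, with the substituted nitrogen at its end. The forecaster pictured both forming bonds as still much longer than the final ring bonds. The azide and the alkyne should be only slightly bent at that point. The forecaster judged that the transition state would be central.

The optimised saddle point has an N7-C6 distance of 2.15 Å at the transition state. The forecast of 2.30 Å for N7-C6 came out 0.15 Å too long, which counts as a hit. The other forming bond comes out with an N5-C3 distance of 2.25 Å. The forecast of 2.12 Å for N5-C3 came out 0.13 Å too short, which counts as a hit. The guess that N7-C6 would stay the longer of the two does not hold, however, since it is the shorter at this saddle point. The finished ring has an N7-C6 distance of 1.36 Å at the product end of the path and an N5-C3 distance of 1.36 Å.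

Distances alone leave open how much bonding exists at the saddle point. The charges are IAO charges and the bond orders are of Wiberg's kind, in the IAO basis, at B3LYP-D3(BJ)/def2-SVP. The two new contacts carry a bond order of 0.29 for N7-C6 at the transition state and a bond order of 0.26 for N5-C3. Within partner A, the nitrogen chain keeps a bond order of 1.47 for N7-N8 and a bond order of 2.11 for N8-N5. Partner B keeps a bond order of 2.55 for C6-C3. Counted over the whole path, N7-C6 has made 22% of its change in bond order, and N5-C3 has made 19% of its change in bond order. On average the two forming bonds stand at 21% of their change in bond order, with a synchronicity of 0.92 at the transition state. On the place of the saddle point along the path, the blind forecast that the transition state would be central does not hold: this is an early transition state. N7-C6 and N5-C3 are about equally far along at the transition state. Along the path the bonds change in one stage, and along the path N7-C6 and N5-C3 change together.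

The charges at the four reacting atoms come next. For the substituted nitrogen the path leads from -0.27 e on N7 at the reactant end of the path to -0.18 e on N7 at the transition state. For the terminal nitrogen it leads from -0.23 e on N5 at the reactant end of the path to -0.19 e on N5 at the transition state. The alkyne carbons run from -0.21 e on C6 at the reactant end of the path to -0.19 e on C6 at the transition state, and from -0.04 e on C3 at the reactant end of the path to -0.07 e on C3 at the transition state.

The energy of the climb remains. What follows is electronic energy at ωB97M-V/def2-TZVP on geometries from B3LYP-D3(BJ)/def2-SVP in the gas phase, with each barrier counted from the complex of the two partners, wherever nothing else is named. The frontier orbitals are a place to begin. Partner A has the HOMO of partner A at -6.5 eV at B3LYP-D3(BJ)/def2-SVP and the LUMO of partner A at -0.6 eV at B3LYP-D3(BJ)/def2-SVP. Partner B has the HOMO of partner B at -7.8 eV at B3LYP-D3(BJ)/def2-SVP and the LUMO of partner B at 0.1 eV at B3LYP-D3(BJ)/def2-SVP. The gap from the HOMO of partner B to the LUMO of partner A at B3LYP-D3(BJ)/def2-SVP, 7.1 eV, is larger than the gap from the HOMO of partner A to the LUMO of partner B at B3LYP-D3(BJ)/def2-SVP, 6.6 eV.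

Bending the two molecules into their saddle-point shapes carries a price. Partner A needs 16.5 kcal/mol of electronic energy to distort partner A into its transition-state shape at B3LYP-D3(BJ)/def2-SVP in the gas phase. Partner B needs 6.7 kcal/mol of electronic energy to distort partner B into its transition-state shape at B3LYP-D3(BJ)/def2-SVP in the gas phase. Against this cost stands an electronic interaction energy of -12.6 kcal/mol between the two distorted partners at the transition state at B3LYP-D3(BJ)/def2-SVP in the gas phase. The 16.5 kcal/mol of electronic energy to distort partner A, the 6.7 kcal/mol of electronic energy to distort partner B and the electronic interaction energy of -12.6 kcal/mol between them add up to the barrier of 10.6 kcal/mol in electronic energy above the separated molecules at B3LYP-D3(BJ)/def2-SVP in the gas phase.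

The whole path carries a -76.2 kcal/mol reaction energy between the minima at the two ends of the path, in electronic energy at ωB97M-V/def2-TZVP//B3LYP-D3(BJ)/def2-SVP in the gas phase. The crossing of the saddle point has a barrier that comes to 19.5 kcal/mol above the complex of the two partners, in electronic energy at ωB97M-V/def2-TZVP//B3LYP-D3(BJ)/def2-SVP in the gas phase. The blind forecast of 24.0 kcal/mol for the barrier in electronic energy above the complex of the two partners at ωB97M-V/def2-TZVP//B3LYP-D3(BJ)/def2-SVP in the gas phase came out 4.5 kcal/mol too high.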